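When `C=CC=C` adds to `C=C(CO)C(=O)OC`, which has the lower barrier, the endo path or the exo path, and what can be said about their transition states?

Start with the groups on the reacting atoms. In `COC(=O)[C:7](CO)=[CH2:1]` the alkene runs from C1 to C7. C1 is a bare methylene end that carries hydrogen and nothing else. C7 carries two groups, the methyl ester group and the hydroxymethyl group, and no hydrogen. The carbonyl carbon of the ester is bonded directly to C7, and the oxygen of the hydroxymethyl group is separated from C7 by one carbon. In the diene `[CH2:4]=[CH:3][CH:5]=[CH2:9]` the chain runs C4, C3, C5, C9. C4 and C9 are methylene ends, the inner carbons C3 and C5 carry one hydrogen each, and the chain has no substituent anywhere.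

The whole change is `[CH2:4]=[CH:3][CH:5]=[CH2:9].COC(=O)[C:7](CO)=[CH2:1]>>COC(=O)[C@@:7]1(CO)[CH2:9][CH:5]=[CH:3][CH2:4][CH2:1]1`. C4-C1 forms, C9-C7 forms, C3-C5 rises to a double bond, C4-C3 and C5-C9 each drop to a single bond, and C1-C7 drops to a single bond. Every atom of both molecules ends up in the product, which has a six-membered ring with one ring double bond. C7 becomes a stereocentre, bearing the ester group, the hydroxymethyl group and the ring neighbours C1 and C9.

The fork lies in the name of the path and not in the list of bonds. The endo path is drawn leading to `COC(=O)[C@@:7]1(CO)[CH2:9][CH:5]=[CH:3][CH2:4][CH2:1]1` and the exo path to `COC(=O)[C@:7]1(CO)[CH2:9][CH:5]=[CH:3][CH2:4][CH2:1]1`, but these two structures are mirror images, and each path gives both. In the calculation each transition state has the ester carbonyl group s-cis to the C1-C7 double bond, with the reacting atoms in a ring of six atoms.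

The forecaster reasoned that the endo path would bring the ester carbonyl into contact with the inner carbons C3 and C5. It thought that the flat ester group would tolerate the space near the diene better than the hydroxymethyl group. It judged that the hydroxymethyl group would be the worse occupant of that space. The forecaster expected that the endo path would have the lower barrier.

The level is ωB97M-V/def2-TZVP//B3LYP-D3(BJ)/def2-SVP in the gas phase and the energies are given in electronic energy, unless something else is named; a barrier is counted from the separated molecules. On the two barriers, the blind forecast that the endo path would have the lower barrier does not hold: the barrier in electronic energy above the separated molecules at ωB97M-V/def2-TZVP//B3LYP-D3(BJ)/def2-SVP in the gas phase on the endo path, 18.4 kcal/mol, and that on the exo path, 18.2 kcal/mol, are about the same. Set side by side, the barrier in electronic energy above the separated molecules at ωB97M-V/def2-TZVP//B3LYP-D3(BJ)/def2-SVP in the gas phase of the exo path and that of the endo path lie 0.2 kcal/mol apart, which counts as about the same. The exo path and the endo path lie too close to name a winner.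

The next question concerns the transition states themselves. Bond orders are Wiberg bond orders in the IAO basis, at B3LYP-D3(BJ)/def2-SVP. As for the position on the path, the transition state is early in both paths. Each path makes the same two new bonds, and the thing to ask is how these two stand against each other. Taking the paths in turn, at the endo transition state, C4-C1 is further along than C9-C7. Turning to the exo path, C4-C1 is further along than C9-C7 at the exo transition state. For the size of these changes, the two paths are about the same in the mean share of their change in bond order that the two forming bonds have made, the share of its change in bond order that C4-C1 has made, the share of its change in bond order that C9-C7 has made and the synchronicity, all at the transition state.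

The end points of the paths come next. The reaction energy in electronic energy between the separate, relaxed molecules of the two sides at ωB97M-V/def2-TZVP//B3LYP-D3(BJ)/def2-SVP in the gas phase on the endo path, -47.2 kcal/mol, and that on the exo path, -47.2 kcal/mol, are about the same. Finally, the barrier in electronic energy above the separated molecules at B3LYP-D3(BJ)/def2-SVP in the gas phase on the endo path, 9.9 kcal/mol, and that on the exo path, 10.2 kcal/mol, are about the same.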